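`CO[CH:1]=[C:5]=O.C1[CH:3]=[CH:8]1`

A methoxy group sits on C1 of the ketene in `CO[CH:1]=[C:5]=O.C1[CH:3]=[CH:8]1>>CO[C@H:1]1[C:5](=O)[C@@H:3]2C[C@H:8]12`, next to the ketene carbon C5, while C3 and C8 of the alkene each carry one hydrogen. The step drawn here, read from left to right, is a [2+2] cycloaddition of a ketene with an alkene to a cyclobutanone. The ketene on the left is `CO[CH:1]=[C:5]=O`, methoxyketene, in which C1 is doubly bonded to C5. The alkene is `[CH:8]1=[CH:3]C1`, cyclopropene, a three-membered ring of two alkene carbons and one methylene group. The right side holds one molecule, `CO[C@H:1]1[C:5](=O)[C@@H:3]2C[C@@H:8]21`. Two bonds form: C1-C8 joins the methoxy-bearing carbon to one alkene carbon, and C5-C3 joins the ketene carbon to the other. C1-C5 drops to a single bond, and C3-C8 drops to a single bond. The new four-membered ring runs through C1, C5, C3 and C8, with C5 as its ketone carbon, and it shares the C3-C8 edge with the three-membered ring. C1, C3 and C8 are drawn as stereocentres in the product. Everything here is at B3LYP-D3(BJ)/def2-SVP in the gas phase, the geometries and harmonic frequencies too; in this class two molecules become one; each reaction energy is the difference between the separate, relaxed molecules of the two sides: what the product side has, less what the reactant side has; free energies are for ideal gases at 298.15 K, each species at 1 atm. This step has an electronic reaction energy of -63.5 kcal/mol; in free energy it stands at -45.4 kcal/mol: a correction of +18.1 kcal/mol. +14.3 kcal/mol is the entropy term by itself: two freely moving molecules have become one, which trades translation and rotation for vibration; zero-point energy and thermal enthalpy make up the other +3.8 kcal/mol of the correction. For the 22,021 computed steps of whatever class in which two molecules become one, the largest with 28 non-hydrogen atoms, the median correction is +18.1 kcal/mol, four in five from +16.1 kcal/mol to +19.7 kcal/mol; without a class to go by, the estimate is the electronic reaction energy plus 18.1 kcal/mol, give or take 2.0 kcal/mol. The margin is too narrow for some kinds of joining, though, whose correction is only about 15 kcal/mol. The 85 steps counted for this class have their median correction at +17.1 kcal/mol, and four in five of the corrections lie between +16.0 kcal/mol and +18.3 kcal/mol; this step's own correction lies inside that range. For a further step of the class: add 17.1 kcal/mol to its electronic reaction energy to obtain the one in free energy; margin 1.2 kcal/mol (how far that range reaches from its median); the margins told here describe the correction's spread, not the reaction energy's accuracy. On this step the rule by the count of molecules gives -45.4 kcal/mol, which is the computed value to the tenth. The class's rule, worked likewise: -63.5 kcal/mol plus 17.1 kcal/mol gives -46.4 kcal/mol, 1.0 kcal/mol from the computed -45.4 kcal/mol, inside the class's margin of 1.2 kcal/mol; of the two the rule by the count of molecules lands nearer.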